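`C[C:11]1=[C:2](C#N)[C@@H:6]2[C:7](Cl)=[CH:9][C@H:3]1[CH2:10][CH2:1]2`

I start with the drawing. A methyl group sits on C11 and a cyano group on C2, and those two carbons share a double bond. Chlorine sits on C7, which is double-bonded to C9. C3 is bonded to C11, C9 and C10. C6 is bonded to C2, C7 and C1. So C3 and C6 are the bridgeheads, and the two-carbon bridge C10-C1 links them.

Here is the step: `C[C:11]1=[C:2](C#N)[C@@H:6]2[C:7](Cl)=[CH:9][C@H:3]1[CH2:10][CH2:1]2>>C[c:11]1[cH:3][cH:9][c:7](Cl)[cH:6][c:2]1C#N.[CH2:1]=[CH2:10]`. As drawn, from left to right, this step is a retro-Diels-Alder loss of an alkene from a bicyclooctadiene to an arene. I read off the changes. C3-C10 breaks and C6-C1 breaks. C1-C10 rises to a double bond, and the bridge leaves as `C=C`. The six-membered ring stays behind as `Cc1ccc(Cl)cc1C#N`.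

Three questions are open. How high is the barrier? How far does that number differ from level to level? What is the reaction energy at each level?

I fix the structures now. The saddle point and the minima on both sides were optimised at B3LYP-D3(BJ)/def2-SVP. Every other level is a single point on those structures. The setting, unless another is named: electronic energy, B3LYP-D3(BJ)/def2-SVP, the gas phase, with a barrier measured from the reactant at its lowest located minimum.

Shifts come ahead of any barrier. I stay with the same functional and change the basis set. In electronic energy in the gas phase, the change from B3LYP-D3(BJ)/def2-SVP to B3LYP-D3(BJ)/6-31G(d)//B3LYP-D3(BJ)/def2-SVP moves the barrier, counted from the reactant at its lowest located minimum, by 0.1 kcal/mol: the two values count as about the same. Then the dispersion term goes, on that same basis set. In electronic energy in the gas phase, the change from B3LYP-D3(BJ)/def2-SVP to B3LYP/6-31G(d)//B3LYP-D3(BJ)/def2-SVP raises the barrier, counted from the reactant at its lowest located minimum, by 1.2 kcal/mol. What does the dispersion term do on the original basis set? At B3LYP-D3(BJ)/def2-SVP, in electronic energy, the D3(BJ) dispersion term lowers the barrier, counted from the reactant at its lowest located minimum, by 1.3 kcal/mol. Now I take another functional, with its first basis set. In electronic energy in the gas phase, the change from B3LYP-D3(BJ)/def2-SVP to M06-2X/6-311+G(d,p)//B3LYP-D3(BJ)/def2-SVP raises the barrier, counted from the reactant at its lowest located minimum, by 3.5 kcal/mol. I move to its second basis set. In electronic energy in the gas phase, the change from B3LYP-D3(BJ)/def2-SVP to M06-2X/def2-TZVP//B3LYP-D3(BJ)/def2-SVP raises the barrier, counted from the reactant at its lowest located minimum, by 3.1 kcal/mol.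

Now the barriers themselves, in the same order. My anchor is a barrier that comes to 31.4 kcal/mol in electronic energy above the reactant at its lowest located minimum at B3LYP-D3(BJ)/def2-SVP in the gas phase. The change of basis set gives a barrier that comes to 31.3 kcal/mol in electronic energy above the reactant at its lowest located minimum at B3LYP-D3(BJ)/6-31G(d)//B3LYP-D3(BJ)/def2-SVP in the gas phase. Next I write down a barrier that comes to 32.6 kcal/mol in electronic energy above the reactant at its lowest located minimum at B3LYP/6-31G(d)//B3LYP-D3(BJ)/def2-SVP in the gas phase. The dispersion question has its partner in a barrier that comes to 32.7 kcal/mol in electronic energy above the reactant at its lowest located minimum at B3LYP/def2-SVP//B3LYP-D3(BJ)/def2-SVP in the gas phase. The other functional gives a barrier that comes to 34.9 kcal/mol in electronic energy above the reactant at its lowest located minimum at M06-2X/6-311+G(d,p)//B3LYP-D3(BJ)/def2-SVP in the gas phase. Its second basis set gives a barrier that comes to 34.5 kcal/mol in electronic energy above the reactant at its lowest located minimum at M06-2X/def2-TZVP//B3LYP-D3(BJ)/def2-SVP in the gas phase.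

The last question is the reaction energy, and I keep the same order. My anchor here is a reaction energy of 3.8 kcal/mol in electronic energy between the separate, relaxed molecules of the two sides at B3LYP-D3(BJ)/def2-SVP in the gas phase. The change of basis set gives a reaction energy of 4.0 kcal/mol in electronic energy between the separate, relaxed molecules of the two sides at B3LYP-D3(BJ)/6-31G(d)//B3LYP-D3(BJ)/def2-SVP in the gas phase. Next I write down a reaction energy of -3.5 kcal/mol in electronic energy between the separate, relaxed molecules of the two sides at B3LYP/6-31G(d)//B3LYP-D3(BJ)/def2-SVP in the gas phase. Its partner is a reaction energy of -3.6 kcal/mol in electronic energy between the separate, relaxed molecules of the two sides at B3LYP/def2-SVP//B3LYP-D3(BJ)/def2-SVP in the gas phase. The other functional gives a reaction energy of 6.0 kcal/mol in electronic energy between the separate, relaxed molecules of the two sides at M06-2X/6-311+G(d,p)//B3LYP-D3(BJ)/def2-SVP in the gas phase. Its second basis set gives a reaction energy of 3.5 kcal/mol in electronic energy between the separate, relaxed molecules of the two sides at M06-2X/def2-TZVP//B3LYP-D3(BJ)/def2-SVP in the gas phase.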